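`OCCN[CH:9](O)[CH2:2][OH:8]`

Which bonds have to be made and broken among C9, C2, H2 and O8 in `OCCN[CH:9](O)[CH2:2][OH:8]>>[H]/[O+:8]=[C-:2]\[H].OCCN[CH2:9]O`? The bonds that change in this step: a carbon-hydrogen bond forms, a carbon-carbon bond breaks, a carbon-hydrogen bond breaks and a carbon-oxygen single bond becomes a double bond; the members of its class, steps that start from one molecule, drawn from two public data sets and recomputed here, share this pattern. The sorting looks at the changing bonds and at which of them share an atom, at nothing beyond in the molecule; the members hold up to 10 non-hydrogen atoms.

What does the single starting molecule carry at its reacting atoms? C9 and C2 are bonded to each other. C9 bears a nitrogen, a hydroxyl group and one hydrogen. That nitrogen carries one hydrogen of its own and a two-carbon chain ending in a second hydroxyl group. C2 bears the oxygen O8, the hydrogen H2 and one further hydrogen, and O8 bears one hydrogen.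

Where does each bond change fall? H2 changes partners within the same step: C2-H2 breaks and C9-H2 forms. C9-C2 breaks, and C2-O8 rises to a double bond. At the saddle point three of the four named atoms form a ring, and the fourth lies outside it.

What stands at the end of the step? Two separate molecules stand there. In `[H]/[C-:2]=[O+:8]\[H]`, C2 bears one hydrogen and a double bond to O8, and is drawn with a negative formal charge against a positive one on O8. In `OCCN[CH2:9]O`, the new bond to H2 gives C9 two hydrogens.

The two barriers told here count from the minimum at the reactant end of the path; in this class one molecule passes through the saddle point; all at B3LYP-D3(BJ)/def2-SVP in the gas phase, the geometries and harmonic frequencies too. At absolute zero the vibrations still hold energy, the zero-point energy; its change up to the saddle point corrects the electronic barrier. This step's barrier goes from 82.2 kcal/mol in electronic energy to 76.6 kcal/mol with zero-point energy: by -5.6 kcal/mol. In the 199 steps counted for this class the median correction is -4.3 kcal/mol, four in five from -5.3 kcal/mol to -3.2 kcal/mol; this step's correction lies under that range. With only the electronic barrier of a further step in hand: take off 4.3 kcal/mol, keep 1.1 kcal/mol as margin; at least four of five counted steps lay inside. Here: 77.9 kcal/mol with the median correction, 76.6 kcal/mol by the calculation: 1.3 kcal/mol apart, outside the margin.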